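Two bonds have to be made in `C1CC12[CH:5]=[CH:9][CH:6]=[CH:7]2.C[C:3](c1ccco1)=[S:8]>>C[C@@:3]1(c2ccco2)[C@@H:5]2C3(CC3)[C@@H:7]([CH:6]=[CH:9]2)[S:8]1`: C5-C3 and C7-S8 form, and a ring closes. In the same step C3-S8 drops to a single bond, C5-C9 drops to a single bond, C6-C7 drops to a single bond and C9-C6 rises to a double bond. C3 and S8 stay bonded to each other, and the three-membered ring on the carbon between C5 and C7 is untouched as drawn.

The diene `[CH:9]1=[CH:5]C2([CH:7]=[CH:6]1)CC2` is common to both reactions. Its partner `C[C:3](=[S:8])c1ccco1` carries a 2-furyl group on C3 beside a methyl group, and in the partner `C[C:3](=[S:8])C1CC1` a cyclopropyl group stands in the same place. The varied group sits on an atom that gains a bond, and S8, the neighbour of C3, gains the other one. Three questions are open. How high is the barrier in each reaction? Does the change at C3 show at C5-C3, the bond on that atom, or at C7-S8, one atom further off? Where does each reaction end?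

The level is ωB97M-V/def2-TZVP//B3LYP-D3(BJ)/def2-SVP in the gas phase, the energies are given in electronic energy and a barrier is counted from the separated molecules, unless something else is named. Between the two reactions, going from the cyclopropyl member to the 2-furyl member lowers the barrier in electronic energy above the separated molecules at ωB97M-V/def2-TZVP//B3LYP-D3(BJ)/def2-SVP in the gas phase by 2.4 kcal/mol, from 13.0 kcal/mol to 10.6 kcal/mol.

What do the two transition states look like? Bond orders are Wiberg bond orders in the IAO basis and charges are IAO charges, at B3LYP-D3(BJ)/def2-SVP. In the calculation, the transition state is central in both members, and in each member the reacting atoms form a ring of six atoms, exo. Start at C3: how far has C5-C3 come? The two members are about the same in the share of its change in bond order that C5-C3 has made, the charge on C5 and the charge on C7, all at the transition state.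

The next bond to ask about is C7-S8, which joins S8 to the other end of the diene. The share of its change in bond order that C7-S8 has made at the transition state of the cyclopropyl member, 40%, is smaller than that at the transition state of the 2-furyl member, 46%. How do the two new bonds stand against each other within the cyclopropyl member? At the transition state of the cyclopropyl member, C5-C3 and C7-S8 are about equally far along.

Two reacting atoms of the partner remain to be inspected. On the atom that carries the varied group, the charge on C3 at the transition state of the 2-furyl member, -0.10 e, is more negative than that at the transition state of the cyclopropyl member, -0.07 e. On its neighbour, the charge on S8 at the transition state of the 2-furyl member, -0.09 e, is more positive than that at the transition state of the cyclopropyl member, -0.12 e.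

Where does the step end? In the calculation, the reaction energy in electronic energy between the separate, relaxed molecules of the two sides at ωB97M-V/def2-TZVP//B3LYP-D3(BJ)/def2-SVP in the gas phase for the cyclopropyl member, -23.4 kcal/mol, and that for the 2-furyl member, -22.6 kcal/mol, are about the same. A second pair of barriers closes the comparison: the barrier in electronic energy above the separated molecules at B3LYP-D3(BJ)/def2-SVP in the gas phase for the cyclopropyl member, 7.6 kcal/mol, is higher than that for the 2-furyl member, 6.3 kcal/mol.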